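The trimethylsilyl member: `C[Si](C)(C)[N:7]=[N+:9]=[N-:3].C/[CH:5]=[CH:2]/C=O>>C[Si](C)(C)[N:7]1[N:9]=[N:3][C@H:2](C=O)[C@H:5]1C`

The 4-chlorophenyl member: `Clc1ccc([N:7]=[N+:9]=[N-:3])cc1.C/[CH:5]=[CH:2]/C=O>>C[C@@H:5]1[N:7](c2ccc(Cl)cc2)[N:9]=[N:3][C@H:2]1C=O`

Each of the two reactions drawn here, read from left to right, is a 1,3-dipolar cycloaddition of an azide to an alkene.

The single change between the two structures is the group on N7: a trimethylsilyl group in the trimethylsilyl member, a 4-chlorophenyl group in the 4-chlorophenyl member. In the trimethylsilyl member, a silicon atom bearing three methyl groups is bonded directly to N7. In the 4-chlorophenyl member, a carbon of a benzene ring is bonded to N7, and chlorine stands on the ring carbon opposite. Each group belongs to an organic azide, a chain of three nitrogens in the order N7, N9, N3, drawn with a positive formal charge on N9 and a negative one on N3. The partner is identical in both reactions: an aldehyde of four carbons with a trans carbon-carbon double bond between C5 and C2. C5 bears a methyl group, and C2 bears the formyl group. In both reactions two bonds form, N7-C5 and N3-C2. No bond breaks as drawn; N7-N9 drops to a single bond, and C5-C2 drops to a single bond. The changed group therefore sits on a reacting atom, one that forms a new bond. Each product is a five-membered ring of N7, N9, N3, C2 and C5, with a double bond between N9 and N3 and no formal charges. Both C2 and C5 are stereocentres in the drawn products.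

Both members' barriers are counted from the separated molecules; one set of geometries, from the gas phase, serves both media; which barrier is the lower is said only for gaps over 1.0 kcal/mol; the kind of energy and the level stay the same throughout: electronic energy, at B3LYP-D3(BJ)/def2-SVP.

In the gas phase the barrier is 12.7 kcal/mol for the trimethylsilyl member and 12.1 kcal/mol for the 4-chlorophenyl member; with 0.6 kcal/mol between the two, the barriers are too close to call.

For the trimethylsilyl member the barrier in a conductor-like polarizable continuum model of toluene is 14.1 kcal/mol, for the 4-chlorophenyl member it is 12.8 kcal/mol: the 4-chlorophenyl member has the lower barrier, by 1.3 kcal/mol.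

Going from the gas phase to the conductor-like model of toluene, the barrier of the trimethylsilyl member moves by +1.4 kcal/mol, that of the 4-chlorophenyl member by +0.7 kcal/mol; the gap between the two, counted as the 4-chlorophenyl member's barrier less the trimethylsilyl member's, changes from -0.6 kcal/mol to -1.3 kcal/mol, by 0.7 kcal/mol.

Across 490 counted pairs of 505 reactions in this class, a barrier's move has a median size of 0.8 kcal/mol, a gap's move one of 0.3 kcal/mol, and eight of ten gaps move by no more than 0.6 kcal/mol; of the 278 pairs whose gap is called in the gas phase, the order in the conductor-like model of toluene is the same in 253, the reverse in none and too close to call in 25; the count takes in this pair too.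

Should a further pair of this class come up, take the gap in the gas phase as the estimate of the gap in the conductor-like model of toluene, usually to within 0.6 kcal/mol; against a gap's 0.3 kcal/mol, a barrier's own median move is 0.8 kcal/mol: twice as much or more; these numbers leave aside how near the continuum model comes to the truth.

Here the gap moves by 0.7 kcal/mol, which is beyond the allowance of 0.6 kcal/mol; in the gas phase the two are too close to call; in the conductor-like model of toluene the 4-chlorophenyl member has the lower barrier.

How often such an estimate holds was counted on some computed cases of the class; for further cases it may hold less often.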